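`C[N+:1](C)([C@@H:6](c1ccc(Br)cc1)[CH:2]=[CH2:5])[O-:9]>>C[N:1](C)[O:9][CH2:5]/[CH:2]=[CH:6]\c1ccc(Br)cc1`

`CC(C)[C@@H:6]([CH:2]=[CH2:5])[N+:1](C)(C)[O-:9]>>CC(C)/[CH:6]=[CH:2]\[CH2:5][O:9][N:1](C)C`

The two reactions drawn here belong to one class: read from left to right, each is a [2,3]-Meisenheimer rearrangement of an allylic amine oxide.

Both reactions share one reacting framework. A formally positive nitrogen, N1, carries two methyl groups, the formally negative oxygen O9 and the carbon C6; C6 is joined to C2, and C2 is double-bonded to the terminal methylene carbon C5. In the 4-bromophenyl member and the isopropyl member alike, the C5-O9 bond forms and the C6-N1 bond breaks in the same step. In that step the C5-C2 bond drops to a single bond and the C2-C6 bond rises to a double bond. The one group that is changed sits directly on C6, an atom that loses a bond, and C6 also carries one hydrogen. In the 4-bromophenyl member this group is a benzene ring attached through one ring carbon, with bromine at the para position. In the isopropyl member it is a saturated three-carbon group attached through its central carbon. Each product is neutral: N1, with its two methyl groups, is bonded to O9, and O9 is bonded to C5. The new double bond is drawn cis, with C5 and the changed group on the same side.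

The numbers compared are electronic energies in the gas phase; both members' barriers are counted from the reactant at its lowest located minimum; a gap is called only where it is larger than 1.0 kcal/mol; one set of geometries, from B3LYP-D3(BJ)/def2-SVP, serves both levels. For the 4-bromophenyl member the barrier at B3LYP-D3(BJ)/def2-SVP is 11.1 kcal/mol, for the isopropyl member it is 15.0 kcal/mol; the 4-bromophenyl member's is the lower by 3.9 kcal/mol. The barriers at ωB97M-V/def2-TZVP are 22.7 kcal/mol for the 4-bromophenyl member and 25.3 kcal/mol for the isopropyl member; between the two lies a gap of 2.6 kcal/mol, the 4-bromophenyl member being the lower. Set against B3LYP-D3(BJ)/def2-SVP, ωB97M-V/def2-TZVP moves the 4-bromophenyl member's barrier by +11.6 kcal/mol and the isopropyl member's by +10.3 kcal/mol; the gap between the two, counted as the isopropyl member's barrier less the 4-bromophenyl member's, changes from +3.9 kcal/mol to +2.6 kcal/mol, by 1.3 kcal/mol. For the 196 pairs counted in this class, which 103 reactions make up, the same change of level moves a barrier by 10.5 kcal/mol in the median and a pair's gap by 1.1 kcal/mol, sizes without sign; eight of ten gaps move by 2.6 kcal/mol or less; 110 of the pairs have a gap that is called at B3LYP-D3(BJ)/def2-SVP: at ωB97M-V/def2-TZVP the order is kept in 96 of these, turned round in none and too close to call in 14; this pair is among those counted. As for a further pair of this class, the gap at ωB97M-V/def2-TZVP is usually found within 2.6 kcal/mol of the gap at B3LYP-D3(BJ)/def2-SVP; a single barrier is another matter: its median move, 10.5 kcal/mol, is at least twice the gap's, 1.1 kcal/mol; what is counted is what the change of level does to a pair's gap, not the error of either level. This pair's own move of the gap, 1.3 kcal/mol, lies within the 2.6 kcal/mol that covers eight cases of ten; the 4-bromophenyl member has the lower barrier at B3LYP-D3(BJ)/def2-SVP and at ωB97M-V/def2-TZVP alike: the order holds.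

How often such an estimate holds was counted on some computed cases of the class; for further cases it may hold less often.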